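At the reactant end of the path stand two separate molecules, `C[Si](C)(C)[CH:8]=[N+:2]=[N-:3]` and `COC[CH:4]=[CH2:7]`. In the diazo compound, C8 carries a hydrogen and the trimethylsilyl group and is drawn with a double bond to N2, which bears the formal positive charge; N3, at the end of the chain, bears the formal negative charge. In the alkene, C4 carries the methoxymethyl group and C7 is the unsubstituted methylene end. The product `COC[C@@H:4]1[N:3]=[N:2][C@H:8]([Si](C)(C)C)[CH2:7]1` is a ring of five atoms as drawn, in which C8, N2, N3, C4 and C7 are all members.

Reading reactants against product gives the list of changes. C8-C7 forms and N3-C4 forms, so the silyl-bearing carbon is joined to the methylene end and the terminal nitrogen to the substituted alkene carbon. C8-N2 drops to a single bond, and C7-C4 drops to a single bond. The drawing leaves N2 and N3 doubly bonded in the product. At the transition state the reacting atoms form a ring of five atoms.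

The drawings leave several matters open. Where along the path does the transition state lie? How high is it? Do the bond changes come in one stage or in several? How long are the two new bonds at the top, and how long near the product end?

Two conventions are needed to follow the path. For the bonds, by bond order is meant the Wiberg bond order in the IAO basis. For the energies, barriers are counted from the complex of the two partners; unless something else is named they are given in electronic energy, in the gas phase, at B3LYP-D3(BJ)/def2-SVP.

On the number of stages, along the path the bonds change in one stage. As to the position of the top, the transition state comes at 42% of the stretch of the path in which the bonds change, and judged by how far the bond changes have come, the transition state is early. What there is to look at in the molecule at that place is the pair of contacts that close the ring, C8 to C7 and N3 to C4: 42% into the stretch of the path in which the bonds change, the electronic energy at B3LYP-D3(BJ)/def2-SVP in the gas phase stands at 20.0 kcal/mol above the complex of the two partners; C8-C7 is 2.17 Å long (bond order 0.41), N3-C4 is 2.27 Å long (0.32).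

The height of the path at this place is its barrier, which the calculation gives as a 20.0 kcal/mol barrier in electronic energy above the complex of the two partners at B3LYP-D3(BJ)/def2-SVP in the gas phase. A single-point energy on the same geometries yields a 22.6 kcal/mol barrier in electronic energy above the complex of the two partners at ωB97M-V/def2-TZVP//B3LYP-D3(BJ)/def2-SVP in the gas phase.

Beyond the top, each forming bond has a place on the path that can be stated for it separately. For the carbon-carbon contact, C8-C7 is half changed at 48% of the stretch of the path in which the bonds change. For the nitrogen-carbon contact, N3-C4 is half changed at 55% of that stretch.

What remains is the product end of the stretch, where the same two distances and the energy relative to the starting complex are the quantities to inspect: 97% into the stretch of the path in which the bonds change, the electronic energy at B3LYP-D3(BJ)/def2-SVP in the gas phase stands at 12.9 kcal/mol below the complex of the two partners; C8-C7 is 1.58 Å long (bond order 0.97), N3-C4 is 1.67 Å long (0.88).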